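The starting molecule is `C=C(C=O)C=O`, written with labels as `C=[C:3]([CH:7]=[O:4])[CH:1]=O`. Its middle carbon C3 carries three groups: a terminal methylene group joined to it by a double bond, and two formyl groups. One formyl group is made of C7 and O4. The carbon of the other formyl group is C1, which keeps its own oxygen throughout.

What has to happen to reach `C=[C:3]=[CH:7][O:4][CH:1]=O`? The bond C3-C1 breaks, and the bond C1-O4 forms, so the formyl group on C1 moves from carbon to oxygen. C3-C7 rises to a double bond. C7-O4 drops to a single bond. In the product C3 stands between two double bonds, and O4 links C7 to the migrated formyl group. The reacting atoms C1, C3, C7 and O4 form a ring of four atoms at the transition state.

What would one expect from the structures alone? The forecaster reasoned that a migration through a ring of four is costly. It reasoned that an ordinary bond between two trigonal carbons has to be given up, and that the carbonyl oxygen should be a poor partner for the new bond. The forecaster thought that the carbonyl group on C1 and the methylene group on C3 could help a little, yet it still expected a high barrier. The cleavage at C3 was expected to run ahead of the bond making at O4. The forecaster judged that the transition state would be central. It pictured a single passage over one transition state.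

Now the path itself, with two conventions set down beforehand. On energies, what follows is electronic energy at B3LYP-D3(BJ)/def2-SVP in the gas phase wherever nothing else is named, with each barrier counted from the minimum at the reactant end of the path. On the electronic measures, charges are IAO charges and bond orders are Wiberg bond orders in the IAO basis.

Where do C1 and its two partners stand in the opening part of the stretch? In the calculation, at 25% of the stretch of the path in which the bonds change the electronic energy at B3LYP-D3(BJ)/def2-SVP in the gas phase is 32.5 kcal/mol above the minimum at the reactant end of the path, with C1-O4 at 2.02 Å (bond order 0.16), C3-C1 at 1.67 Å (0.84).

The next thing to look at is the top of the path. The computed profile has a barrier in electronic energy above the minimum at the reactant end of the path at B3LYP-D3(BJ)/def2-SVP in the gas phase that comes to 58.5 kcal/mol. On the same geometries the second method yields a barrier in electronic energy above the minimum at the reactant end of the path at ωB97M-V/def2-TZVP//B3LYP-D3(BJ)/def2-SVP in the gas phase that comes to 60.0 kcal/mol. As to the height, the blind forecast of 40.0 kcal/mol for the barrier in electronic energy above the minimum at the reactant end of the path at B3LYP-D3(BJ)/def2-SVP in the gas phase was 18.5 kcal/mol too low.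

Where along the bond changes does this summit lie? The transition state lies at 56% of the stretch of the path in which the bonds change. On its position, the blind forecast that the transition state would be central holds: judged by how far the bond changes have come, the transition state is central.

Which of the two bonds at C1 changes ahead of the other? C3-C1 reaches half of its change at 53% of the stretch of the path in which the bonds change, and C1-O4 reaches half of its change at 54% of that stretch. Regarding the sequence, the blind forecast that C3-C1 would change before C1-O4 along the path stays open: the calculation does not settle it.

How many stages does the passage have? The forecast that the path would run in one stage holds: the path has a single stage.

What remains is the product end, where the distances from C1 to O4 and to C3 are again the things to read. There, at 98% of the stretch of the path in which the bonds change the electronic energy at B3LYP-D3(BJ)/def2-SVP in the gas phase is 30.9 kcal/mol above the minimum at the reactant end of the path, with C1-O4 at 1.39 Å (bond order 0.95), C3-C1 at 2.49 Å (0.03).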